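Notes for later, one step to keep in my head: `O=[C:2]=[CH:6]Br.CC(C)[C:9](C)=[C:1]=O>>CC(C)[C@:9]1(C)[C:2](=O)[C@@H:6](Br)[C:1]1=O`.

The forecaster thought the real question would be which of the two new bonds would run ahead. The step drawn here, read from left to right, is a [2+2] cycloaddition of two ketenes to a cyclobutane-1,3-dione. Partner A is `O=[C:2]=[CH:6]Br`, which bears C2 and C6, and partner B is `C[C:9](=[C:1]=O)C(C)C`, which bears C1 and C9. C6 carries the bromine and a hydrogen, and C2 is the carbonyl carbon of that ketene. C9 carries the methyl and isopropyl groups, and C1 is the carbonyl carbon on that side. Two bonds form, C6-C1 and C2-C9, and each joins the carbonyl carbon of one ketene to the terminal carbon of the other. C6-C2 drops to a single bond, and C9-C1 drops to a single bond. The product is `CC(C)[C@:9]1(C)[C:2](=O)[C@@H:6](Br)[C:1]1=O`, a four-membered ring with two carbonyl groups across from each other. It keeps the bromine on C6 and the methyl and isopropyl groups on C9.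

Now the reasoning from the structures alone. The forecaster reasoned that the alkyl groups would push electron density into the cumulated system and make C9 the nucleophilic end. It reasoned that the bromine would pull density away from C6 and leave C2 a strong electrophile. The forecaster expected C9 to attack C2, and that C2-C9 should be the bond well advanced at the transition state. One would expect C6-C1 to be the long bond at the transition state since it joins the less nucleophilic brominated carbon to the less electrophilic carbonyl carbon. The forecaster reasoned that twisting should spare the two ketenes the cost of a forbidden approach. It argued that the polarity match should lower the cost further, and that the quaternary centre forming at C9 would work against this. From those pulls the forecaster settled on one number for the barrier. The forecaster concluded that one bond largely formed and the other not would place the transition state as central.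

Now the calculation. How long are the forming bonds at the saddle point? The optimised structure has a C6-C1 distance of 1.85 Å at the transition state. The forecast of 2.50 Å for C6-C1 came out 0.65 Å too long. The other new bond stands at a C2-C9 distance of 2.94 Å. The forecast of 1.90 Å for C2-C9 came out 1.04 Å too short. For scale, the finished ring has a C6-C1 distance of 1.55 Å at the product end of the path and a C2-C9 distance of 1.55 Å.

Next, how far along are the bonds in electronic terms? By bond order is meant the Wiberg bond order in the IAO basis, by charge the IAO charge, at B3LYP-D3(BJ)/def2-SVP. The saddle point carries a bond order of 0.52 for C6-C1 at the transition state and a bond order of 0.07 for C2-C9. In the ketene units it has a bond order of 1.35 for C6-C2 and a bond order of 1.51 for C9-C1. C6-C1 has made 56% of its change in bond order, and C2-C9 has made 8% of its change in bond order. On average the two forming bonds stand at 32% of their change in bond order, and the calculation adds a synchronicity of 0.24 at the transition state. The blind forecast that the transition state would be central does not hold: the transition state is early. Along the path C6-C1 changes before C2-C9. The path runs in two stages through a single transition state, with no minimum between them.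

Which way does the charge go? Partner A has given up 0.26 e of charge at the transition state, and partner B has taken up 0.26 e of charge at the transition state. Atom by atom, the path opens with C6 with a charge of -0.43 e at the reactant end of the path, and the saddle point has C6 with a charge of -0.33 e at the transition state. On the other end of that new bond, the path opens with C1 with a charge of 0.40 e at the reactant end of the path, and the saddle point has C1 with a charge of 0.30 e at the transition state.

Then the energies. Unless something else is named, an energy here is an electronic energy at ωB97M-V/def2-TZVP on geometries from B3LYP-D3(BJ)/def2-SVP in the gas phase, and a barrier is counted from the separated molecules. For the whole step the calculation has a reaction energy in electronic energy between the separate, relaxed molecules of the two sides at ωB97M-V/def2-TZVP//B3LYP-D3(BJ)/def2-SVP in the gas phase that comes to -33.5 kcal/mol. What does it cost to reach the saddle-point geometry? Partner A needs 7.6 kcal/mol of electronic energy to distort partner A into its transition-state shape at B3LYP-D3(BJ)/def2-SVP in the gas phase. Partner B needs 24.9 kcal/mol of electronic energy to distort partner B into its transition-state shape at B3LYP-D3(BJ)/def2-SVP in the gas phase. Against these stands an electronic interaction energy of -14.3 kcal/mol between the two distorted partners at the transition state at B3LYP-D3(BJ)/def2-SVP in the gas phase. The 7.6 kcal/mol of electronic energy to distort partner A, the 24.9 kcal/mol of electronic energy to distort partner B and the electronic interaction energy of -14.3 kcal/mol between them add up to the barrier of 18.2 kcal/mol in electronic energy above the separated molecules at B3LYP-D3(BJ)/def2-SVP in the gas phase.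

A side check on the medium comes next. Going from the gas phase to a conductor-like polarizable continuum model of acetonitrile at B3LYP-D3(BJ)/def2-SVP, in electronic energy, lowers the barrier, counted from the separated molecules, by 3.3 kcal/mol. Going from the gas phase to a conductor-like polarizable continuum model of toluene at B3LYP-D3(BJ)/def2-SVP, in electronic energy, lowers the barrier, counted from the separated molecules, by 1.7 kcal/mol.

Last, the height of the climb across methods. Keeping the structures of the saddle point and of the minima on both sides as B3LYP-D3(BJ)/def2-SVP gave them, the barrier in electronic energy above the separated molecules in the gas phase is 18.2 kcal/mol at B3LYP-D3(BJ)/def2-SVP, 20.6 kcal/mol at B3LYP-D3(BJ)/def2-TZVP, 18.6 kcal/mol at PBE0-D3(BJ)/def2-TZVP, 23.0 kcal/mol at ωB97X-D/def2-SVP and 23.9 kcal/mol at ωB97M-V/def2-TZVP. The blind forecast of 21.0 kcal/mol for the barrier in electronic energy above the separated molecules at ωB97M-V/def2-TZVP//B3LYP-D3(BJ)/def2-SVP in the gas phase came out 2.9 kcal/mol too low.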